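`COc1ccccc1[N+:5]([BH-:4](C)C)=[CH2:8]`

Two methyl groups and one hydrogen, H4, sit on boron B4 in `COc1ccccc1[N+:5]([BH-:4](C)C)=[CH2:8]>>COc1ccccc1[N:5]([B:4](C)C)[CH3:8]`, and the neighbouring nitrogen N5 carries a benzene ring with a methoxy group on the ring carbon next to the point of attachment. N5 carries a methylene end as well, C8, joined to it by a double bond. The reactant is one overall neutral molecule in which B4 and N5 are directly bonded, with a formal negative charge on B4 and a formal positive charge on N5. C8 bears two hydrogens and has no substituent other than N5. The way from H4 to C8 along the bonds runs through B4 and N5. In the reaction H4 passes from boron to carbon: H4-C8 forms, B4-H4 breaks, and C8-N5 drops to a single bond in the same step. In the product, an aminoborane, C8 is a new methyl group on N5, while B4 has three neighbours and no hydrogen, and neither B4 nor N5 bears a formal charge.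

We have computed 37 reactions of this reaction's class ourselves and counted them into a card (a summary in numbers, counted over reactions of one class); as drawn, each of them is a hydride shift from boron to carbon in the Lewis adduct of a borane and an imine; all of them start from the adduct of borane or dimethylborane and an imine of formaldehyde, and have their barrier counted from that adduct, not from the free reactants. Energies are electronic energies at ωB97M-V/def2-TZVP//B3LYP-D3(BJ)/def2-SVP in the gas phase; a barrier counts from the minimum at the reactant end of the path. From 22.3 kcal/mol to 27.5 kcal/mol run the middle eight tenths of the card's barriers; the median of all is 25.5 kcal/mol. Tried on its own members, each left out in turn, the median of the others misses the calculated barrier by 1.9 kcal/mol on the mean; 68% of these estimates lie within two kcal/mol. For this reaction, left out of the count, the card says 25.6 kcal/mol. For this reaction the calculation gives a barrier of 23.8 kcal/mol. Against the card's middle eight tenths this barrier lies inside the span. The estimate stands 1.8 kcal/mol too high, which is about as large as the 1.9 kcal/mol that the card errs by on the mean. At the saddle point, H4-C8 measures 1.89 Å to 2.07 Å in eight of ten of the card's reactions, 1.96 Å by the card's estimate and 1.95 Å in the calculation; B4-H4 measures 1.25 Å to 1.27 Å in eight of ten of the card's reactions, 1.26 Å by the card's estimate and 1.27 Å in the calculation.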